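I start with what is drawn. The starting structure is `[H]/[N:1]=[C:7](N)\[C:4](C)=[N:9]\O`. C4 carries a methyl group and is doubly bonded to N9, which bears a hydroxyl group. C7 sits next to C4, carries an amino group, and is doubly bonded to N1, which bears one hydrogen. Four atoms make up a chain: N1, C7, C4, N9.

Now the fork. Path 2 is `[H]/[N:1]=[C:7](N)\[C:4](C)=[N:9]\O>>C[C:4]12[NH:1][C:7]1(N)[N:9]2O`. Here C7-N9 forms and C4-N1 forms. The product has two three-membered rings that share one edge. At the saddle point the reacting atoms make a ring of four. Path 1 is `[H]/N=[C:7](N)\[C:4](C)=[N:9]\O>>[H]/N=[C:7](N)\[N+:9](O)=[C-:4]\C`. Here C7-N9 forms and C7-C4 breaks. C7 moves from carbon onto nitrogen. The product as drawn has a positive formal charge on N9 and a negative one on C4.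

What would one say from the structures alone? The forecaster reasoned that both paths lack any helping reagent and should pass through poorly stabilised transition states. For path 1 the forecaster pictured a shift in which the nitrogen lone pairs on the migrating carbon could donate into the bridging site. It reasoned that trading a carbon-carbon bond for a carbon-nitrogen bond would take little in bond strength. For path 2 the forecaster argued that the fused cage would be a very unfavourable skeleton. It mistakenly thought the double closure would be forbidden by orbital symmetry, though such a closure has a thermally allowed suprafacial-antarafacial mode; it also thought that the methyl and amino groups would give no electronic relief. The forecaster judged that path 1 would have the lower barrier, by a wide margin.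

Before any energy, the convention: barriers are counted from the minimum at the reactant end of the path; unless something else is named they are given in electronic energy, in the gas phase, at ωB97M-V/def2-TZVP//B3LYP-D3(BJ)/def2-SVP. On the ranking, the blind forecast that path 1 would have the lower barrier holds: the barrier in electronic energy above the minimum at the reactant end of the path at ωB97M-V/def2-TZVP//B3LYP-D3(BJ)/def2-SVP in the gas phase on path 2, 81.5 kcal/mol, is higher than that on path 1, 76.0 kcal/mol. As to the margin, the blind forecast of 15.0 kcal/mol for the gap by which path 1 would lie below the other, both barriers taken in electronic energy above the minimum at the reactant end of the path at ωB97M-V/def2-TZVP//B3LYP-D3(BJ)/def2-SVP in the gas phase, came out 9.5 kcal/mol too large.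

I commit to the numbers. In the calculation, the barrier in electronic energy above the minimum at the reactant end of the path at ωB97M-V/def2-TZVP//B3LYP-D3(BJ)/def2-SVP in the gas phase of path 2 lies 5.5 kcal/mol above that of path 1. Verdict: path 1 is favoured over path 2, of the paths computed. I also check the end points: the reaction energy in electronic energy between the minima at the two ends of the path at ωB97M-V/def2-TZVP//B3LYP-D3(BJ)/def2-SVP in the gas phase on path 1, 41.7 kcal/mol, is lower than that on path 2, 65.1 kcal/mol.

Now I look at each saddle point. One note on terms: the bond orders are of Wiberg's kind, in the IAO basis and the charges are IAO charges, at B3LYP-D3(BJ)/def2-SVP. The optimised saddle point has 1.90 Å for C7-N9 and 1.77 Å for C4-N1 at the transition state of path 2. Within it, at the transition state of path 2, C7-N9 is less advanced than C4-N1. As to its place along the way, the transition state of path 2 is central. Next, the other saddle point shows 1.62 Å for C7-N9 and 1.85 Å for C7-C4 at the transition state of path 1. For its place, the transition state of path 1 is late.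

One bond is common to both paths, C7-N9. Side by side, C7-N9 at the transition state of path 1, 1.62 Å, is shorter than that bond at the transition state of path 2, 1.90 Å.

Does the C7-N9 distance go along with the barrier here?

In this pair the lower barrier in electronic energy above the minimum at the reactant end of the path at ωB97M-V/def2-TZVP//B3LYP-D3(BJ)/def2-SVP in the gas phase goes with the shorter C7-N9 distance at the transition state.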